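How high is the barrier for this hydrogen shift, and how far below the start does the end lie? We put the step on the board and read it from the metal outward.

`[RhH2+:5]<-1<-2(<-[OH]C)(<-[P:6](C(C)C)(CC[P:3]1(C(C)C)C(C)C)C(C)C)<-[CH2:2]=[CH:4]2OC(=O)CC1C(c2ccccc2C(=O)C=1O)=O>>[RhH+:5]<-1([C@@H:4](OC(CC2=C(C(=O)c3ccccc3C2=O)O)=O)[CH3:2])(<-[OH]C)<-[P:3](CC[P:6]1(C(C)C)C(C)C)(C(C)C)C(C)C`

The energies and geometries come from the neural network potential OrbMol v2. We begin at the metal. At the start Rh5 carries bis(diisopropylphosphino)ethane and methanol. Each phosphorus carries isopropyl groups, and the ethane bridge closes a ring through Rh5. A second hydride sits on Rh5 and keeps its place through the step, while H5 is the hydrogen that travels. The alkene C2-C4 holds Rh5 side-on. C4 carries the ester oxygen, and the acyl chain runs through a methylene to a hydroxy quinone ring fused to a benzene ring. That whole arm only watches. What happens here is an insertion of an alkene into one rhodium-hydrogen bond of a cationic dihydride. C2-H5 forms while Rh5-H5 and Rh5-C2 turn into an agostic contact. In the end drawing, C2 is a terminal methyl, C4 is bonded to Rh5 by a single bond, and C4 has a fixed configuration. The system is a singly charged cation, computed without a counterion.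

The drawing leaves us some questions. Does the alkene have to turn before H5 can reach C2? The alkene starts lined up with the bond from Rh5 to H5, so no turn is in the barrier. Does Rh5 let go of H5 and C2 once the new bond stands? Though it is not drawn, at the end H5 and C2 are still held by Rh5, an agostic contact.

Now we walk through the three points, starting with the bonds at the metal. Rh5-H5 is 1.58 Å in the reactant form, 1.62 Å at the saddle and 1.88 Å in the product form. Rh5-C2 moves from 2.24 Å through 2.23 Å in the transition state to 2.33 Å. Rh5-C4 runs from 2.13 Å in the transition structure to 2.03 Å in the product form. What about the new bond? C2-H5 is 1.17 Å in the product form. The saddle-point length of C2-H5 is left out, as the method fixes it less well. What happens to the alkene bond as H5 arrives? In the reactant form C4-C2 is 1.38 Å, at the saddle point 1.42 Å, in the product form 1.50 Å. How does the angle at H5 move? The angle Rh5-H5-C2 moves from 74° in the reactant form to about 90° in the transition state and to 97° in the product form. Do the phosphorus atoms stay where they are? Rh5-P3 passes from 2.39 Å through 2.34 Å at the saddle point to 2.25 Å, and Rh5-P6 is 2.27 Å in the reactant form, 2.31 Å at the saddle point and 2.37 Å in the product form.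

We turn to the energies. OrbMol v2 was fitted to ωB97M-V/def2-TZVPD, and a small network taught at this level on like steps corrected the electronic energies. The electronic energies include no zero-point energy, and a hydrogen moves in this step. Counting starts at the starting minimum, in gas-phase electronic energy. The step asks for a climb of 2.5 kcal/mol to the saddle point. The path started from a single starting conformer. The end lies 5.1 kcal/mol below the start. Forms with the ligands rearranged were not computed. One barrier of the step, forward or back, is near the error of the method.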